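Read the groups off the drawing: `CCC(=O)[C:8](=[CH2:5])[CH2:7][S:6][C:3]#[N:9]>>CCC(=O)[C:8]([CH2:5][N:9]=[C:3]=[S:6])=[CH2:7]`. C8 carries the ethyl ketone and is the middle carbon of the allyl unit. It has a double bond to the methylene end C5 and a single bond to the other methylene, C7. C7 holds the sulfur S6, and S6 holds the cyano group, C3 and N9.

The step drawn here, read from left to right, is a [3,3]-sigmatropic rearrangement of an allylic cyanate or thiocyanate to an isocyanate or isothiocyanate.

N9-C5 forms and S6-C7 breaks. C7-C8 rises to a double bond and C8-C5 drops to a single bond, while C3-S6 rises to a double bond and C3-N9 drops from a triple to a double bond. At the transition state the reacting atoms form a ring of six atoms.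

The forecaster judged the S6-C7 bond long and weak, and it expected that to help the barrier. It reasoned that forming the new bond at a terminal alkene carbon and rehybridising C3 should cost little distortion, though it was mistaken to think that the step rehybridises C3, which is sp in both reactant and product. The forecaster thought the ketone on C8 would neither help nor hinder the transition state much. The forecaster expected the isothiocyanate to lie downhill of the thiocyanate. It reasoned that the two cumulated double bonds and the stronger carbon-nitrogen single bond to C5 should outweigh the nitrile triple bond and the weak carbon-sulfur single bond. The forecaster judged that the alkene would stay conjugated with the ketone at both ends, so there should be no loss there.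

Now for the numbers. Unless the sentence names something else, read every energy as electronic energy at ωB97M-V/def2-TZVP on geometries from B3LYP-D3(BJ)/def2-SVP in the gas phase and every barrier as measured from the reactant at its lowest located minimum.

The step faces a barrier of 28.5 kcal/mol in electronic energy above the reactant at its lowest located minimum at ωB97M-V/def2-TZVP//B3LYP-D3(BJ)/def2-SVP in the gas phase. The blind forecast of 24.0 kcal/mol for the barrier in electronic energy above the reactant at its lowest located minimum at ωB97M-V/def2-TZVP//B3LYP-D3(BJ)/def2-SVP in the gas phase was 4.5 kcal/mol too low.

Zero-point energy is the energy of vibration that every molecule keeps even when cooled completely. Counting it, the step shows a barrier of 28.4 kcal/mol in electronic energy with zero-point energy above the reactant at its lowest located minimum at ωB97M-V/def2-TZVP//B3LYP-D3(BJ)/def2-SVP in the gas phase. Next in line stands a barrier of 27.7 kcal/mol in enthalpy above the reactant at its lowest located minimum at ωB97M-V/def2-TZVP//B3LYP-D3(BJ)/def2-SVP in the gas phase.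

Going on to free energy, the harmonic treatment gives a barrier of 29.8 kcal/mol in free energy (harmonic, 1 atm) above the reactant at its lowest located minimum at ωB97M-V/def2-TZVP//B3LYP-D3(BJ)/def2-SVP in the gas phase. The barrier, counted from the reactant at its lowest located minimum, rises by 1.3 kcal/mol when free energy (harmonic, 1 atm) takes the place of electronic energy at B3LYP-D3(BJ)/def2-SVP in the gas phase. The other standard state gives a barrier of 29.8 kcal/mol in free energy (harmonic, 1 M) above the reactant at its lowest located minimum at ωB97M-V/def2-TZVP//B3LYP-D3(BJ)/def2-SVP in the gas phase.

Treating the low modes differently brings a barrier of 29.2 kcal/mol in free energy (low modes after Grimme, 1 atm) above the reactant at its lowest located minimum at ωB97M-V/def2-TZVP//B3LYP-D3(BJ)/def2-SVP in the gas phase. With that treatment, the other standard state gives a barrier of 29.2 kcal/mol in free energy (low modes after Grimme, 1 M) above the reactant at its lowest located minimum at ωB97M-V/def2-TZVP//B3LYP-D3(BJ)/def2-SVP in the gas phase.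

Now to where the step leads. The rearrangement ends with a reaction energy of -3.2 kcal/mol in electronic energy between the reactant and the product, each at its lowest located minimum at ωB97M-V/def2-TZVP//B3LYP-D3(BJ)/def2-SVP in the gas phase. The blind forecast of -8.0 kcal/mol for the reaction energy in electronic energy between the reactant and the product, each at its lowest located minimum at ωB97M-V/def2-TZVP//B3LYP-D3(BJ)/def2-SVP in the gas phase was 4.8 kcal/mol too low. The path itself shows a reaction energy of -1.1 kcal/mol in electronic energy between the minima at the two ends of the path at ωB97M-V/def2-TZVP//B3LYP-D3(BJ)/def2-SVP in the gas phase. Its two ends also show a reaction energy of -9.7 kcal/mol in electronic energy between the minima at the two ends of the path at B3LYP-D3(BJ)/def2-SVP in the gas phase.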